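The bonds that have to be broken in `COC(=O)C[C:5]1=[C:4](Cl)[CH2:1][S:2](=O)(=O)[CH2:3]1>>COC(=O)C[C:5]([C:4](Cl)=[CH2:1])=[CH2:3].O=[S:2]=O` are C1-S2 and C3-S2. The step drawn here, read from left to right, is a cheletropic loss of sulfur dioxide from a 3-sulfolene to a diene. The reactant, `COC(=O)C[C:5]1=[C:4](Cl)[CH2:1][S:2](=O)(=O)[CH2:3]1`, is a five-membered cyclic sulfone with one carbon-carbon double bond in its ring. Within that ring, S2 joins the methylene carbons C1 and C3, C1 is bonded to C4, C3 is bonded to C5, and the ring double bond is C4-C5. The product side holds two separate molecules. One is sulfur dioxide, `O=[S:2]=O`, which contains S2 and the two oxygens drawn on it in the reactant. The other is the open-chain diene `[CH2:1]=[C:4](Cl)[C:5](=[CH2:3])CC(=O)OC`, in which C1 and C3 are the terminal methylene carbons. No new sigma bond appears between atoms that were apart in the reactant; the new bonding on the product side lies in the carbon framework. As drawn, C1-C4 rises to a double bond, C5-C3 rises to a double bond, and C4-C5 drops to a single bond. The two new double bonds of the diene are therefore joined through C4-C5. Among the reacting atoms, C4 bears a chlorine atom, and C5 bears a methylene carbon linked to a methyl ester group. Throughout this class one molecule becomes two; both reaction energies are differences between the separate, relaxed molecules of the two sides, product side less reactant side; everything here is at B3LYP-D3(BJ)/def2-SVP in the gas phase, the geometries and harmonic frequencies too; 298.15 K, every species an ideal gas at 1 atm. This step has an electronic reaction energy of 9.1 kcal/mol; in free energy it stands at -6.5 kcal/mol: a correction of -15.6 kcal/mol. One molecule ends as two, so vibration has turned into free motion: the entropy term alone comes to -13.3 kcal/mol; beside the entropy term stands -2.3 kcal/mol of zero-point energy and thermal enthalpy. Over all 8,144 computed steps in which one molecule becomes two, whatever their class, none larger than 24 non-hydrogen atoms, the median correction is -15.1 kcal/mol, four in five from -17.1 kcal/mol to -13.3 kcal/mol; so a step of no known class is estimated by its electronic reaction energy less 15.1 kcal/mol, with 2.0 kcal/mol as the margin. That margin comes from the steps counted, most of which lose a small molecule, and does not hold for every class: many steps that split a molecule take off about 18 kcal/mol. Among 493 counted steps of this class the median correction is -16.5 kcal/mol; -17.4 kcal/mol to -15.9 kcal/mol holds four in five; the step told here stands over that range. The finer rule puts the reaction energy in free energy of a further step of the class at its electronic reaction energy less 16.5 kcal/mol, margin 0.9 kcal/mol, that range's farthest reach from its median; such a margin covers the correction alone and says nothing of how accurate either reaction energy is. The coarser rule, worked on this step, gives -6.0 kcal/mol where the calculation has -6.5 kcal/mol: 0.5 kcal/mol apart, inside the coarser rule's margin of 2.0 kcal/mol. Worked with the class's median, 9.1 kcal/mol less 16.5 kcal/mol comes to -7.4 kcal/mol, 0.9 kcal/mol from the computed -6.5 kcal/mol, inside the class's margin of 0.9 kcal/mol; the nearer estimate is the coarser one; a step beyond the end of the class's range that lies nearer the median can still lie inside the class's margin, which is that range's longer side. With the geometries unchanged, a better level, ωB97M-V/def2-TZVP, gives this step an electronic reaction energy of +18.6 kcal/mol. In free energy that makes +3.0 kcal/mol, which is uphill, not downhill.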